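What can be read off the drawings before any number is asked for? One partner is `c1ccoc1`, a five-membered ring with one oxygen; its labelled form is `o1[cH:5][cH:1][cH:9][cH:2]1`. C5 and C2 are the two carbons next to that oxygen, and C1 and C9 lie between them. The other partner is `O=C/[CH:7]=[CH:4]/c1ccco1`. Its alkene carbon C7 bears the aldehyde group, and its alkene carbon C4 bears a second furyl ring, which takes no part in the bond changes.

Which bonds have to change to reach `O=C[C@@H:7]1[C@H:5]2O[C@H:2]([CH:9]=[CH:1]2)[C@H:4]1c1ccco1`? C5-C7 forms and C2-C4 forms. C7-C4 drops to a single bond, and so do C5-C1 and C9-C2, while C1-C9 rises to a double bond. The ring oxygen ends up as a bridge between C5 and C2. At the saddle point the reacting atoms form a ring of six atoms, the approach is endo, and the aldehyde partner is s-cis.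

How high is the barrier, and how does the number depend on the level at which it is evaluated? Before that can be asked, a convention has to be fixed: barriers are counted from the separated molecules; unless something else is named they are given in electronic energy, in the gas phase, at B3LYP-D3(BJ)/def2-SVP. The saddle point and the minima on both sides were optimised at that level only; every other level is a single point on those structures.

What does a change of level do to the barrier? Start with the two levels that share a name and differ in basis set. For the first of them, in electronic energy in the gas phase, the change from B3LYP-D3(BJ)/def2-SVP to M06-2X/6-31G(d)//B3LYP-D3(BJ)/def2-SVP lowers the barrier, counted from the separated molecules, by 1.6 kcal/mol. For the second, in electronic energy in the gas phase, the change from B3LYP-D3(BJ)/def2-SVP to M06-2X/6-311+G(d,p)//B3LYP-D3(BJ)/def2-SVP moves the barrier, counted from the separated molecules, by 0.2 kcal/mol, which counts as about the same. Next comes a level with a triple-zeta basis: in electronic energy in the gas phase, the change from B3LYP-D3(BJ)/def2-SVP to ωB97X-D/def2-TZVP//B3LYP-D3(BJ)/def2-SVP raises the barrier, counted from the separated molecules, by 4.1 kcal/mol.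

And the barriers themselves, level by level? In the calculation, keeping the structures of the saddle point and of the minima on both sides as B3LYP-D3(BJ)/def2-SVP gave them, the barrier in electronic energy above the separated molecules in the gas phase is 20.0 kcal/mol at B3LYP-D3(BJ)/def2-SVP, 19.7 kcal/mol at M06-2X/6-311+G(d,p), 18.4 kcal/mol at M06-2X/6-31G(d), 18.9 kcal/mol at PBE0-D3(BJ)/def2-TZVP and 24.1 kcal/mol at ωB97X-D/def2-TZVP.

What remains is the energy balance of the step. Where does the product stand against the separated reactants? The geometry's own level yields a 1.0 kcal/mol reaction energy in electronic energy between the separate, relaxed molecules of the two sides at B3LYP-D3(BJ)/def2-SVP in the gas phase. The single point that comes next has a -6.9 kcal/mol reaction energy in electronic energy between the separate, relaxed molecules of the two sides at M06-2X/6-31G(d)//B3LYP-D3(BJ)/def2-SVP in the gas phase. Its companion returns a -4.2 kcal/mol reaction energy in electronic energy between the separate, relaxed molecules of the two sides at M06-2X/6-311+G(d,p)//B3LYP-D3(BJ)/def2-SVP in the gas phase. A further single point supplies a -4.0 kcal/mol reaction energy in electronic energy between the separate, relaxed molecules of the two sides at PBE0-D3(BJ)/def2-TZVP//B3LYP-D3(BJ)/def2-SVP in the gas phase. The remaining one comes out with a -2.1 kcal/mol reaction energy in electronic energy between the separate, relaxed molecules of the two sides at ωB97X-D/def2-TZVP//B3LYP-D3(BJ)/def2-SVP in the gas phase.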